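`COC(=O)[CH2:4][C:5]1([Se@:9](C)=[O:3])CCC1`

The substrate holds a four-membered carbon ring. C5 is a member of that ring and carries the selenium atom Se9, which bears a methyl group and the oxygen O3. The neighbouring carbon C4 bears the ester group and the hydrogen H4. The reaction as drawn is `COC(=O)[CH2:4][C:5]1([Se@:9](C)=[O:3])CCC1>>COC(=O)[CH:4]=[C:5]1CCC1.C[Se:9][OH:3]`. The step drawn here, read from left to right, is a selenoxide syn elimination. In this step H4-O3 forms, H4-C4 breaks and C5-Se9 breaks, while C4-C5 rises to a double bond and O3-Se9 drops to a single bond.

From the structures alone one would expect the ester group to acidify H4 and the forming double bond to gain conjugation with the carbonyl. The forecaster reasoned that O3 should be a good internal base and that the weak selenium bonds should give way readily. The forecaster concluded that the barrier should stay beneath that of a thermal elimination lacking such a built-in base. The forecaster expected a clearly downhill reaction because a conjugated double bond and a strong H4-O3 bond would replace a weak carbon-selenium bond and a carbon-hydrogen bond. The forecaster thought that the exocyclic double bond on the four-membered ring would moderate that gain.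

For the numbers, unless the sentence names something else, read every energy as electronic energy at ωB97M-V/def2-TZVP on geometries from B3LYP-D3(BJ)/def2-SVP in the gas phase and every barrier as measured from the reactant at its lowest located minimum. The calculation finds a 15.7 kcal/mol barrier at ωB97M-V/def2-TZVP//B3LYP-D3(BJ)/def2-SVP in the gas phase, in electronic energy, above the reactant at its lowest located minimum. The blind forecast of 16.0 kcal/mol for the barrier in electronic energy above the reactant at its lowest located minimum at ωB97M-V/def2-TZVP//B3LYP-D3(BJ)/def2-SVP in the gas phase proved 0.3 kcal/mol too high, which counts as a hit. In the transition state, the ester carbonyl group is s-cis to the forming C4-C5 double bond.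

Zero-point energy is the vibrational energy that a molecule keeps even at absolute zero. With that term included, the step shows a 12.5 kcal/mol barrier at ωB97M-V/def2-TZVP//B3LYP-D3(BJ)/def2-SVP in the gas phase, in electronic energy with zero-point energy, above the reactant at its lowest located minimum. Enthalpy gives a 12.2 kcal/mol barrier at ωB97M-V/def2-TZVP//B3LYP-D3(BJ)/def2-SVP in the gas phase, in enthalpy, above the reactant at its lowest located minimum. Free energy comes next, with a 13.1 kcal/mol barrier at ωB97M-V/def2-TZVP//B3LYP-D3(BJ)/def2-SVP in the gas phase, in free energy (harmonic, 1 atm), above the reactant at its lowest located minimum. The other standard state yields a 13.1 kcal/mol barrier at ωB97M-V/def2-TZVP//B3LYP-D3(BJ)/def2-SVP in the gas phase, in free energy (harmonic, 1 M), above the reactant at its lowest located minimum. The low-mode treatment brings a 12.8 kcal/mol barrier at ωB97M-V/def2-TZVP//B3LYP-D3(BJ)/def2-SVP in the gas phase, in free energy (low modes after Grimme, 1 atm), above the reactant at its lowest located minimum. In the other standard state, that treatment yields a 12.8 kcal/mol barrier at ωB97M-V/def2-TZVP//B3LYP-D3(BJ)/def2-SVP in the gas phase, in free energy (low modes after Grimme, 1 M), above the reactant at its lowest located minimum.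

Turning to the level of theory, keeping the structures of the saddle point and of the minima on both sides as B3LYP-D3(BJ)/def2-SVP gave them, the barrier in electronic energy above the reactant at its lowest located minimum in the gas phase is 10.4 kcal/mol at B3LYP-D3(BJ)/def2-SVP, 12.8 kcal/mol at B3LYP/6-31G(d), 13.0 kcal/mol at B3LYP-D3(BJ)/6-31G(d), 12.9 kcal/mol at B3LYP-D3(BJ)/def2-TZVP and 15.7 kcal/mol at ωB97M-V/def2-TZVP. Beside the level that supplied the geometries stand three others. Set against B3LYP-D3(BJ)/def2-SVP, B3LYP/6-31G(d)//B3LYP-D3(BJ)/def2-SVP raises the barrier, counted from the reactant at its lowest located minimum, by 2.4 kcal/mol; both barriers are in electronic energy in the gas phase. Set against B3LYP-D3(BJ)/def2-SVP, B3LYP-D3(BJ)/6-31G(d)//B3LYP-D3(BJ)/def2-SVP raises the barrier, counted from the reactant at its lowest located minimum, by 2.6 kcal/mol; both barriers are in electronic energy in the gas phase. Set against B3LYP-D3(BJ)/def2-SVP, B3LYP-D3(BJ)/def2-TZVP//B3LYP-D3(BJ)/def2-SVP raises the barrier, counted from the reactant at its lowest located minimum, by 2.5 kcal/mol; both barriers are in electronic energy in the gas phase.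

The path ends with a reaction energy of -7.2 kcal/mol at ωB97M-V/def2-TZVP//B3LYP-D3(BJ)/def2-SVP in the gas phase, in electronic energy, between the minima at the two ends of the path. The geometry's own level finds a reaction energy of -10.5 kcal/mol at B3LYP-D3(BJ)/def2-SVP in the gas phase, in electronic energy, between the minima at the two ends of the path. The two sides show a reaction energy of -0.1 kcal/mol at ωB97M-V/def2-TZVP//B3LYP-D3(BJ)/def2-SVP in the gas phase, in electronic energy, between the separate, relaxed molecules of the two sides. The blind forecast of -14.0 kcal/mol for the reaction energy in electronic energy between the separate, relaxed molecules of the two sides at ωB97M-V/def2-TZVP//B3LYP-D3(BJ)/def2-SVP in the gas phase proved 13.9 kcal/mol too low.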